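`CC(=O)[CH:8]=[N+:2]=[N-:6].CCO[CH:1]=[C:5](C)C`

I begin with the ring of five atoms in which the bonds change: C8, N2, N6, C5 and C1. I write the step down as drawn: `CC(=O)[CH:8]=[N+:2]=[N-:6].CCO[CH:1]=[C:5](C)C>>CCO[C@H:1]1[C@H:8](C(C)=O)[N:2]=[N:6][C:5]1(C)C`. The step drawn here, read from left to right, is a 1,3-dipolar cycloaddition of a diazo compound to an alkene.

Now I read the left side. C8 carries a hydrogen and the carbonyl group, and it is joined to N2. N2 has the formal positive charge. N6, at the end of the chain, has the formal negative charge. In the partner, C1 carries the ethoxy group and a hydrogen. C5 carries two methyl groups. C1 and C5 share the double bond. Now the right side. C8-C1 forms. N6-C5 forms. C8-N2 drops to a single bond. C1-C5 drops to a single bond. The carbonyl group on C8 takes no part in the bond changes, and the transition state has it s-trans.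

That leaves me three questions. How high is the saddle point? From where do I count it? What happens to the number when the method changes and the geometries stay?

I fix the convention now. Unless something else is named, barriers are counted from the separated molecules and given in electronic energy, in the gas phase, at ωB97M-V/def2-TZVP//B3LYP-D3(BJ)/def2-SVP. For this step the calculation arrives at a barrier of 20.9 kcal/mol at ωB97M-V/def2-TZVP//B3LYP-D3(BJ)/def2-SVP in the gas phase, in electronic energy, above the separated molecules.

The two partners also form a complex at the reactant end of the path. That minimum is a starting point of its own. The same saddle point has a barrier of 27.5 kcal/mol at ωB97M-V/def2-TZVP//B3LYP-D3(BJ)/def2-SVP in the gas phase, in electronic energy, above the complex of the two partners.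

How far apart do the two zeros lie on the level of the geometries? Counted from the complex of the two partners the barrier in electronic energy at B3LYP-D3(BJ)/def2-SVP in the gas phase is 8.9 kcal/mol higher than counted from the separated molecules. One caution: in a basis of this size each partner borrows the other's basis functions once the two are close, which lowers the complex and the transition state by a few kcal/mol against the separated molecules (basis-set superposition).

Now I keep the structures and change the method. One set of structures, the saddle point and the minima on both sides as optimised at B3LYP-D3(BJ)/def2-SVP, gives a barrier in electronic energy above the separated molecules in the gas phase of 15.6 kcal/mol at B3LYP-D3(BJ)/def2-SVP, 14.5 kcal/mol at B3LYP-D3(BJ)/6-31G(d), 19.7 kcal/mol at M06-2X/6-311+G(d,p), 19.2 kcal/mol at ωB97X-D/def2-SVP and 20.9 kcal/mol at ωB97M-V/def2-TZVP.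

I take the shifts one by one. From B3LYP-D3(BJ)/def2-SVP to B3LYP-D3(BJ)/6-31G(d)//B3LYP-D3(BJ)/def2-SVP the barrier, counted from the separated molecules, falls by 1.1 kcal/mol; both barriers are in electronic energy in the gas phase. Next, from B3LYP-D3(BJ)/def2-SVP to M06-2X/6-311+G(d,p)//B3LYP-D3(BJ)/def2-SVP the barrier, counted from the separated molecules, rises by 4.1 kcal/mol; both barriers are in electronic energy in the gas phase. Last, from B3LYP-D3(BJ)/def2-SVP to ωB97X-D/def2-SVP//B3LYP-D3(BJ)/def2-SVP the barrier, counted from the separated molecules, rises by 3.6 kcal/mol; both barriers are in electronic energy in the gas phase.

Where does the step lead? It ends in `CCO[C@H:1]1[C@H:8](C(C)=O)[N:2]=[N:6][C:5]1(C)C`, with the ring closed and N2 and N6 joined by a double bond. The step has a -15.6 kcal/mol reaction energy at B3LYP-D3(BJ)/def2-SVP in the gas phase, in electronic energy, between the minima at the two ends of the path. The step also has a -24.8 kcal/mol reaction energy at ωB97M-V/def2-TZVP//B3LYP-D3(BJ)/def2-SVP in the gas phase, in electronic energy, between the minima at the two ends of the path.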